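The ring of atoms in which the bonds change can be read from the reaction as drawn, `[N-:7]=[N+:2]=[O:1].C[C:3](CO)=[CH2:5]>>C[C@@:3]1(CO)[O:1][N:2]=[N:7][CH2:5]1`. O1, N2, N7, C5 and C3 are the reacting atoms, and at the saddle point they form a ring of five atoms. The step drawn here, read from left to right, is a 1,3-dipolar cycloaddition of nitrous oxide to an alkene.

The nitrous oxide `[N-:7]=[N+:2]=[O:1]` is an open chain of three atoms, with O1 at one end and N7 at the other. In the alkene `[CH2:5]=[C:3](C)CO`, C3 bears a methyl group and a hydroxymethyl group and is double-bonded to the methylene end, C5. Two bonds form: O1-C3 is one new bond and N7-C5 is the other. In the same step, C3-C5 drops to a single bond, and O1-N2 drops to a single bond. The drawn product, `C[C@:3]1(CO)[CH2:5][N:7]=[N:2][O:1]1`, is a ring of five atoms that keeps both substituents on C3.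

The saddle point and the minima on both sides were optimised at B3LYP-D3(BJ)/def2-SVP in the gas phase, and every other level in this discussion is a single point on those structures. How high is the barrier at the level of the geometry? What does each of the other levels give on the same structures? And how far does each of those numbers lie from the first?

Unless something else is named, an energy here is an electronic energy at B3LYP-D3(BJ)/def2-SVP in the gas phase and a barrier is counted from the separated molecules. For this step the calculation finds a barrier that comes to 22.6 kcal/mol above the separated molecules, in electronic energy at B3LYP-D3(BJ)/def2-SVP in the gas phase. The first single point yields a barrier that comes to 25.0 kcal/mol above the separated molecules, in electronic energy at B3LYP/6-31G(d)//B3LYP-D3(BJ)/def2-SVP in the gas phase. A second single point on the same structures yields a barrier that comes to 27.6 kcal/mol above the separated molecules, in electronic energy at B3LYP/def2-SVP//B3LYP-D3(BJ)/def2-SVP in the gas phase. The third comes out as a barrier that comes to 27.0 kcal/mol above the separated molecules, in electronic energy at M06-2X/6-311+G(d,p)//B3LYP-D3(BJ)/def2-SVP in the gas phase. The fourth comes out as a barrier that comes to 25.7 kcal/mol above the separated molecules, in electronic energy at PBE0-D3(BJ)/def2-TZVP//B3LYP-D3(BJ)/def2-SVP in the gas phase.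

Now the product side of the step, set against the reactants. The level of the geometry places it at a reaction energy that comes to -11.2 kcal/mol between the separate, relaxed molecules of the two sides, in electronic energy at B3LYP-D3(BJ)/def2-SVP in the gas phase. The single points, in the same sequence, begin with a reaction energy that comes to -11.5 kcal/mol between the separate, relaxed molecules of the two sides, in electronic energy at B3LYP/6-31G(d)//B3LYP-D3(BJ)/def2-SVP in the gas phase. Next comes a reaction energy that comes to -6.8 kcal/mol between the separate, relaxed molecules of the two sides, in electronic energy at B3LYP/def2-SVP//B3LYP-D3(BJ)/def2-SVP in the gas phase. The third entry is a reaction energy that comes to -17.1 kcal/mol between the separate, relaxed molecules of the two sides, in electronic energy at M06-2X/6-311+G(d,p)//B3LYP-D3(BJ)/def2-SVP in the gas phase. The fourth is a reaction energy that comes to -13.4 kcal/mol between the separate, relaxed molecules of the two sides, in electronic energy at PBE0-D3(BJ)/def2-TZVP//B3LYP-D3(BJ)/def2-SVP in the gas phase.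

There remains the question of distance, for the barrier of this one saddle point, level by level. Set against B3LYP-D3(BJ)/def2-SVP, B3LYP/6-31G(d)//B3LYP-D3(BJ)/def2-SVP raises the barrier, counted from the separated molecules, by 2.4 kcal/mol; both barriers are in electronic energy in the gas phase. Next, set against B3LYP-D3(BJ)/def2-SVP, B3LYP/def2-SVP//B3LYP-D3(BJ)/def2-SVP raises the barrier, counted from the separated molecules, by 5.0 kcal/mol; both barriers are in electronic energy in the gas phase. For the third single point, set against B3LYP-D3(BJ)/def2-SVP, M06-2X/6-311+G(d,p)//B3LYP-D3(BJ)/def2-SVP raises the barrier, counted from the separated molecules, by 4.4 kcal/mol; both barriers are in electronic energy in the gas phase. For the fourth, set against B3LYP-D3(BJ)/def2-SVP, PBE0-D3(BJ)/def2-TZVP//B3LYP-D3(BJ)/def2-SVP raises the barrier, counted from the separated molecules, by 3.1 kcal/mol; both barriers are in electronic energy in the gas phase.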